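Question: which bonds change in `Fc1ccc([C:3]#[N+:8][O-:1])cc1.CC(=O)[C:7]#[CH:4]>>CC(=O)[c:7]1[c:3](-c2ccc(F)cc2)[n:8][o:1][cH:4]1`, between which labelled atoms, and what barrier does the calculation give for this step?

Answer: the reacting atoms carry these groups. In the nitrile oxide, C3 bears a phenyl ring with a fluorine para to the point of attachment, and C3 is triply bonded to N8; N8 carries a formal positive charge, and O1, bonded to N8, carries a formal negative charge. In the alkyne, C7 bears an acetyl group, whose carbonyl carbon is bonded directly to C7, and C7 is triply bonded to C4, the terminal carbon, which bears one hydrogen. As drawn, from left to right, this step is a 1,3-dipolar cycloaddition of a nitrile oxide to an alkyne.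

Two bonds form. C3-C7 joins the aryl-bearing carbon of the nitrile oxide to the acetyl-bearing carbon of the alkyne, and O1-C4 joins the oxygen to the terminal carbon. The transition state has the reacting atoms in a ring of five atoms. C3-N8, triple in the reactant, is a double bond in the product, and C7-C4, triple in the reactant, is a double bond there too. The product carries no formal charge on N8 or O1. Its ring has five atoms: three carbons, N8 and O1. The aryl and acetyl groups stand on adjacent ring carbons, and the one ring hydrogen stands on the carbon bonded to O1.

The zero of every barrier is the separated molecules; every structure stays as optimised in the gas phase; a solvent model changes the energy alone; every barrier here is an electronic energy at B3LYP-D3(BJ)/def2-SVP. In the gas phase this step's barrier is 5.9 kcal/mol; in a conductor-like polarizable continuum model of toluene it is 7.4 kcal/mol: the change of medium shifts the barrier by +1.5 kcal/mol. Taking the 285 counted steps of the class together, a median shift of +1.1 kcal/mol is found, and a span of +0.6 kcal/mol to +1.6 kcal/mol for eight of ten; this step belongs to those counted and lies within that span. For a further step that belongs to this class, add 1.1 kcal/mol to its barrier in the gas phase to estimate the one in the conductor-like model of toluene, the margin being 0.5 kcal/mol, the farthest that the span runs from its median; the margin takes up the spread of the shift: how near a continuum model comes to a real solvent is another matter. Carried out on this step, the rule gives 5.9 kcal/mol plus 1.1 kcal/mol, that is 7.0 kcal/mol, while the conductor-like model of toluene gives 7.4 kcal/mol, and that leaves 0.4 kcal/mol, inside the margin; with nothing added the gap would be 1.5 kcal/mol.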